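Start with what hangs on the ring in `C[C:4]1=[C:5](C)[C@@H:8](Cl)[C:9]1=O>>C[C:4](/[C:5](C)=[CH:8]/Cl)=[C:9]=O`. The left-hand molecule is a four-membered ring bearing a ketone. C9 is the carbonyl carbon. Next to it stands C8, which carries a chlorine and one hydrogen. On the other side of C9 sits C4, and C4 is double-bonded to C5. Each of those two alkene carbons carries a methyl group. C5 is bonded to C8, and that completes the ring. On the right-hand side the ring is gone. C9-C8 breaks. C4-C5 drops to a single bond, C5-C8 rises to a double bond and C9-C4 rises to a double bond. The product is a ketene at C9, and its alkene carries the chlorine at C8.

The step drawn here, read from left to right, is an electrocyclic ring opening of a cyclobutenone to a vinylketene.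

The forecaster reasoned that the lone pairs on chlorine would favour outward rotation away from the forming ketene. It judged the drawn product to come from that outward path, and it expected the chlorine to lower the barrier. The forecaster thought the two methyl groups would have a small net effect on the barrier. For the energy of the whole step, the forecaster reasoned that opening the small ring would release energy. It reasoned that the ketene would cost energy against a cyclic ketone. It argued that trading a ring single bond for a pi bond would add to that cost. The forecaster concluded that these effects would nearly cancel, and that the product would lie above the reactant.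

Now for the height of the climb. Unless something else is named, an energy here is an electronic energy at ωB97M-V/def2-TZVP on geometries from B3LYP-D3(BJ)/def2-SVP in the gas phase, and a barrier is counted from the reactant at its lowest located minimum. On that footing the calculation gives a 28.7 kcal/mol barrier in electronic energy above the reactant at its lowest located minimum at ωB97M-V/def2-TZVP//B3LYP-D3(BJ)/def2-SVP in the gas phase. The blind forecast of 27.0 kcal/mol for the barrier in electronic energy above the reactant at its lowest located minimum at ωB97M-V/def2-TZVP//B3LYP-D3(BJ)/def2-SVP in the gas phase was 1.7 kcal/mol too low, which counts as a hit.

Next, keep the same structures and swap the method. With the saddle point and the minima on both sides kept as optimised at B3LYP-D3(BJ)/def2-SVP, the barrier in electronic energy above the reactant at its lowest located minimum in the gas phase comes to 25.4 kcal/mol at B3LYP-D3(BJ)/def2-SVP, 26.7 kcal/mol at B3LYP/6-31G(d), 28.4 kcal/mol at M06-2X/6-311+G(d,p), 29.2 kcal/mol at ωB97X-D/def2-TZVP and 28.7 kcal/mol at ωB97M-V/def2-TZVP. Each of these can be read against the method that supplied the geometries. Taking them one at a time, going from B3LYP-D3(BJ)/def2-SVP to B3LYP/6-31G(d)//B3LYP-D3(BJ)/def2-SVP, in electronic energy in the gas phase, raises the barrier, counted from the reactant at its lowest located minimum, by 1.3 kcal/mol. Second in line, going from B3LYP-D3(BJ)/def2-SVP to M06-2X/6-311+G(d,p)//B3LYP-D3(BJ)/def2-SVP, in electronic energy in the gas phase, raises the barrier, counted from the reactant at its lowest located minimum, by 3.0 kcal/mol. Third, going from B3LYP-D3(BJ)/def2-SVP to ωB97X-D/def2-TZVP//B3LYP-D3(BJ)/def2-SVP, in electronic energy in the gas phase, raises the barrier, counted from the reactant at its lowest located minimum, by 3.8 kcal/mol.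

That leaves where the step leads, the ketene on the right. The step carries a 7.6 kcal/mol reaction energy in electronic energy between the minima at the two ends of the path at ωB97M-V/def2-TZVP//B3LYP-D3(BJ)/def2-SVP in the gas phase. It also carries a 5.8 kcal/mol reaction energy in electronic energy between the minima at the two ends of the path at B3LYP-D3(BJ)/def2-SVP in the gas phase. The calculation adds a 5.1 kcal/mol reaction energy in electronic energy between the separate, relaxed molecules of the two sides at ωB97M-V/def2-TZVP//B3LYP-D3(BJ)/def2-SVP in the gas phase. The blind forecast of 5.0 kcal/mol for the reaction energy in electronic energy between the separate, relaxed molecules of the two sides at ωB97M-V/def2-TZVP//B3LYP-D3(BJ)/def2-SVP in the gas phase was 0.1 kcal/mol too low, which counts as a hit.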